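How high is the barrier when the alkene held on this copper hydride takes up its hydrogen? The answer starts from the drawing of the step. `[CuH:3]<-1(<-[C:5]2N(C(=C(C)N2C)C)C)<-[CH2:4]=[CH:1]1CN1CCc2ccccc2[C@@H]1c1ccc2c(cccc2)c1>>[Cu:3](<-[C:5]1N(C(C)=C(C)N1C)C)[C@@H:1]([CH3:4])CN1CCc2c([C@@H]1c1cc3c(cc1)cccc3)cccc2`. As drawn, the step is an insertion of an alkene into a copper-hydrogen bond that leaves copper on the inner carbon. At the start Cu3 bears a tetramethyl imidazolylidene carbene, and Cu3 reaches that carbene through C5, the ring carbon between its two nitrogen atoms. The same copper carries the hydride H3 and holds the alkene C1-C4 side-on. C4 is the terminal methylene carbon of the alkene, and C1 bears a methylene group leading to the nitrogen of a tetrahydroisoquinoline, a ring system fused to a benzene ring and bearing a naphthyl group on the carbon beside that nitrogen. In the drawing C4-H3 forms, and Cu3-H3 and Cu3-C4 break. The source of both energies and geometries is OrbMol v2, which is a neural network potential; OrbMol v2 approximates ωB97M-V/def2-TZVPD; a small network trained at this level on similar steps corrected geometries and energies alike. Two questions remain open in the drawing. Which carbon of the alkene ends on copper, and does another group of the molecule meet the hydride first? In the end structure, Cu3 sits on C1 and the former H3 sits on C4. The direction of addition was set by the drawing and not found by the calculation, and the direction with Cu3 on C4 is not told here. Whether the hydride would take another group of the molecule first was not examined. The complex was taken as a singlet throughout. The path begins at the hydride. Cu3-H3 moves from 1.57 Å in the first minimum to 1.61 Å in the transition structure. C4-H3 runs from 1.60 Å at the saddle to 1.09 Å in the second minimum. The methylene carbon parts from the metal along the same path. In the first minimum Cu3-C4 is 2.00 Å, at the transition state 2.01 Å, in the second minimum 2.94 Å. The alkene carbons stay bonded to each other throughout. In the first minimum C1-C4 is 1.39 Å, at the transition state 1.45 Å, in the second minimum 1.53 Å. The end structure is an alkyl copper complex, with the carbene still on the metal. Cu3-C1 is 1.95 Å in the second minimum. At the transition state Cu3-C5 is 1.92 Å, in the second minimum 1.93 Å. Barriers are counted from the first minimum, in gas-phase electronic energy. The step requires a climb of 13.3 kcal/mol to the saddle point. The barrier belongs to one initial conformer. The second minimum sits 21.2 kcal/mol below the first, and the step carries a return barrier of 34.5 kcal/mol. The electronic energies hold no zero-point energy, while a hydrogen moves in this step.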